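Exam question: when `CC[C:3](=[N+:6]=[N-:7])C(=O)OC` adds to the alkyne `[CH:4]#[C:5]C`, which of the two possible orientations has the lower barrier, and does the gap between them allow a path to be named?

Both paths begin with the same two molecules and build the same kind of ring. In the diazo compound, C3 carries an ethyl group and an ester group and is joined to N6, and N6 is joined to the terminal nitrogen N7. In the alkyne, C4 carries a hydrogen and C5 carries the methyl group. On either path, C3 and N7 each take a new bond to one alkyne carbon, and a ring of five atoms closes, made up of C3, N6, N7, C4 and C5. C3-N6 drops to a single bond, and the triple bond of the alkyne ends as the double bond of the ring. C3 ends with four bonds to ethyl, ester, N6 and one ring carbon. On both paths the reacting atoms of the transition state form a ring of five atoms, and the ester carbonyl group is s-trans to the reacting C3-N6 double bond.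

The fork lies in which alkyne carbon goes to which end. The substituted carbon at nitrogen path is drawn as `CC[C:3](C(=O)OC)=[N+:6]=[N-:7].C[C:5]#[CH:4]>>CC[C@:3]1(C(=O)OC)[N:6]=[N:7][C:5](C)=[CH:4]1`. Here C3-C4 and N7-C5 form, and the product is `CC[C@@:3]1(C(=O)OC)[CH:4]=[C:5](C)[N:7]=[N:6]1`, with the methyl-bearing carbon beside N7. The substituted carbon at carbon path is drawn as `CC[C:3](C(=O)OC)=[N+:6]=[N-:7].C[C:5]#[CH:4]>>CC[C@@:3]1(C(=O)OC)[N:6]=[N:7][CH:4]=[C:5]1C`. Here C3-C5 and N7-C4 form, and the product is `CC[C@@:3]1(C(=O)OC)[N:6]=[N:7][CH:4]=[C:5]1C`, with the methyl-bearing carbon beside C3.

Three questions are open. How long are the new bonds at each transition state, how far has each come, and how high is each barrier? For the progress of the bonds, bond orders are Wiberg bond orders in the IAO basis, at B3LYP-D3(BJ)/def2-SVP.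

Take the path that joins C3 to C4 and N7 to C5. Its optimised structure has C3-C4 at 2.20 Å and N7-C5 at 2.28 Å at the transition state of the substituted carbon at nitrogen path. C3-C4 has covered 31% of the way to its product bond order, and N7-C5 has covered 25% of the way to its product bond order.

Now take the path that joins C3 to C5 and N7 to C4. The computed structure shows C3-C5 at 2.30 Å and N7-C4 at 2.17 Å at the transition state of the substituted carbon at carbon path. C3-C5 has covered 29% of the way to its product bond order, and N7-C4 has covered 29% of the way to its product bond order.

Next come the energies, and for these the setting, unless another is named: electronic energy, ωB97M-V/def2-TZVP//B3LYP-D3(BJ)/def2-SVP, the gas phase, with a barrier measured from the separated molecules. How high is each barrier? In the calculation, the barrier in electronic energy above the separated molecules at ωB97M-V/def2-TZVP//B3LYP-D3(BJ)/def2-SVP in the gas phase on the substituted carbon at carbon path, 19.0 kcal/mol, and that on the substituted carbon at nitrogen path, 18.1 kcal/mol, are about the same. What gap does that leave? The barrier in electronic energy above the separated molecules at ωB97M-V/def2-TZVP//B3LYP-D3(BJ)/def2-SVP in the gas phase of the substituted carbon at nitrogen path and that of the substituted carbon at carbon path lie 0.9 kcal/mol apart, which counts as about the same. Does the gap name a path? The substituted carbon at nitrogen path and the substituted carbon at carbon path lie too close to name a winner.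

Where do the transition states stand along their paths? The transition state is early in both paths. How do the two new bonds of the path through C3-C5 stand to each other? At the transition state of the substituted carbon at carbon path, N7-C4 and C3-C5 are about equally far along.

What does each path release on reaching its ring? The reaction energy in electronic energy between the separate, relaxed molecules of the two sides at ωB97M-V/def2-TZVP//B3LYP-D3(BJ)/def2-SVP in the gas phase on the substituted carbon at carbon path, -48.5 kcal/mol, and that on the substituted carbon at nitrogen path, -48.6 kcal/mol, are about the same. The geometry calculation carries barriers of its own, and there the barrier in electronic energy above the separated molecules at B3LYP-D3(BJ)/def2-SVP in the gas phase on the substituted carbon at carbon path, 14.8 kcal/mol, and that on the substituted carbon at nitrogen path, 14.5 kcal/mol, are about the same.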